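`COC(=O)[CH:1]=[N+:9]=[N-:2].CC(C)[C:8]#[CH:6]`

Let us begin with what stays the same in both reactions. One molecule is common to them, `COC(=O)[CH:1]=[N+:9]=[N-:2]`, with the ester group on C1 and the chain C1, N9, N2 running out to N2. Its partner in each case is an alkyne with a bare end at C6, and the group sits on C8. Here is the isopropyl reaction as drawn: `COC(=O)[CH:1]=[N+:9]=[N-:2].CC(C)[C:8]#[CH:6]>>COC(=O)[C@@H:1]1[N:9]=[N:2][C:8](C(C)C)=[CH:6]1`. Two bonds form, C1-C6 and N2-C8, and a ring of five atoms closes. C1-N9 drops to a single bond, and C6-C8 goes from triple as drawn to double as drawn.

Now what differs: the group on C8 is isopropyl in one member and methyl in the other, as in `C[C:8]#[CH:6]`. C8 is an atom that takes on a new bond, N2-C8, and the varied group stands directly on it. C6, the other alkyne carbon, is one atom further off. What does this one change do to the barrier? What happens at the new bond on C8, and what happens at C1-C6 across the ring? Where does each step end?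

We need a convention for the energies: unless the sentence names something else, read every energy as electronic energy at ωB97M-V/def2-TZVP on geometries from B3LYP-D3(BJ)/def2-SVP in the gas phase and every barrier as measured from the separated molecules. On the barrier itself, going from the methyl member to the isopropyl member lowers the barrier in electronic energy above the separated molecules at ωB97M-V/def2-TZVP//B3LYP-D3(BJ)/def2-SVP in the gas phase by 1.1 kcal/mol, from 20.2 kcal/mol to 19.1 kcal/mol.

Now we look at each transition state. In each member the reacting atoms form a ring of five atoms, and the carbonyl group on C1 is s-trans. We also need a convention for the bonds: the bond orders are of Wiberg's kind, in the IAO basis, at B3LYP-D3(BJ)/def2-SVP. We ask about N2-C8 to begin with, as it is the bond on the atom carrying the group, and then about C1-C6. How long is each one, how far have they come, and how evenly? For these questions, the two members are about the same in the C1-C6 distance, the N2-C8 distance, the mean share of their change in bond order that the two forming bonds have made and the synchronicity, all at the transition state. As for the place of the saddle point on the path, the transition state is early in both members.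

Each path ends at a closed ring, `COC(=O)[C@@H]1C=C(C)N=N1` for methyl and `COC(=O)[C@H]1C=C(C(C)C)N=N1` for isopropyl. Setting those two ends side by side, the reaction energy in electronic energy between the separate, relaxed molecules of the two sides at ωB97M-V/def2-TZVP//B3LYP-D3(BJ)/def2-SVP in the gas phase for the methyl member, -47.9 kcal/mol, is higher than that for the isopropyl member, -49.0 kcal/mol.

We close with the same pair of members at the level of their geometries: the barrier in electronic energy above the separated molecules at B3LYP-D3(BJ)/def2-SVP in the gas phase for the methyl member, 16.4 kcal/mol, is higher than that for the isopropyl member, 15.3 kcal/mol.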